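I make rings for a living, so I read this calculation the way I read a scheme: what has to change, and where it happens. The bonds to be made in `C[N-:5][N+:7]#[C:3]C(F)(F)F.C/[CH:2]=[CH:4]/C1OCCO1>>C[N:5]1[N:7]=[C:3](C(F)(F)F)[C@H:2](C)[C@H:4]1C1OCCO1` are C3-C2 and N5-C4. The step drawn here, read from left to right, is a 1,3-dipolar cycloaddition of a nitrile imine to an alkene. No bond has to be broken outright; C2-C4 drops to a single bond, and C3-N7 drops from a triple to a double bond.

Now the two starting materials, atom by atom. In `C[N-:5][N+:7]#[C:3]C(F)(F)F`, C3 carries the trifluoromethyl group, N5 carries a methyl group, and N7 stands between C3 and N5; the drawing puts the formal minus charge on N5 and the formal plus charge on N7. In `C/[CH:2]=[CH:4]/C1OCCO1`, C2 carries a methyl group and C4 carries a five-membered ring with two oxygens, and that ring stays as drawn on both sides of the arrow. Each alkene carbon gets one new partner: C2 pairs with C3, and C4 pairs with N5. The product holds a new five-membered ring of two nitrogens and three carbons. Every substituent stays on the atom that carried it: methyl on N5, methyl on C2, trifluoromethyl on C3, the oxygen ring on C4.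

A word on the numbers: unless the sentence names something else, read every energy as electronic energy at B3LYP-D3(BJ)/def2-SVP in the gas phase and every barrier as measured from the complex of the two partners. Likewise, bond orders are Wiberg bond orders in the IAO basis and charges are IAO charges. Along the path the bonds change in one stage.

The pairs of atoms to watch along the path are C3 with C2 and N5 with C4. 1% into the stretch of the path in which the bonds change, the electronic energy at B3LYP-D3(BJ)/def2-SVP in the gas phase stands at 7.4 kcal/mol above the complex of the two partners; C3-C2 is 2.70 Å long (bond order 0.06), N5-C4 is 2.79 Å long (0.05).

Where does the transition state lie? The transition state lies at 28% of the stretch of the path in which the bonds change.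

How high is the climb to that point? The climb comes out as a barrier of 9.7 kcal/mol at B3LYP-D3(BJ)/def2-SVP in the gas phase, in electronic energy, above the complex of the two partners. Right beside it stands a barrier of 13.1 kcal/mol at ωB97M-V/def2-TZVP//B3LYP-D3(BJ)/def2-SVP in the gas phase, in electronic energy, above the complex of the two partners.

How far have the two forming bonds come at the transition state? Early or late is judged here by the bond orders: on average the two forming bonds have come 19% of their way at the transition state (early under 40%, late over 60%), which makes it early; the place on the way, in per cent of the stretch, is a second measure.

Back to the same four atoms, C3, C2, N5 and C4. 99% into the stretch of the path in which the bonds change, the electronic energy at B3LYP-D3(BJ)/def2-SVP in the gas phase stands at 46.9 kcal/mol below the complex of the two partners; C3-C2 is 1.57 Å long (bond order 0.96), N5-C4 is 1.64 Å long (0.89). From the point at 99% of that stretch the energy has 17.0 kcal/mol yet to fall to the minimum at the product end of the path. For the step, the calculation gives a reaction energy of -63.9 kcal/mol at B3LYP-D3(BJ)/def2-SVP in the gas phase, in electronic energy, between the minima at the two ends of the path.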